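How close can a forecast from the drawing alone come to what the calculation finds for this step?

The forecaster could see the structures and the bonds that change but could see no number of the calculation. Here is the step as drawn: `CC(=O)O[C:7]1=[CH:8][C:6](=O)[C@@H:3]1Cl>>CC(=O)O/[C:7]([CH:8]=[C:6]=O)=[CH:3]\Cl`. As drawn, from left to right, this step is an electrocyclic ring opening of a cyclobutenone to a vinylketene.

The drawn reactant has a four-membered ring. C6 bears the carbonyl oxygen, C3 bears chlorine and hydrogen, and C7 bears the acetoxy group. The C6-C3 bond breaks, C6-C8 rises to a double bond, C7-C3 rises to a double bond and C8-C7 drops to a single bond. C6 thus ends as the middle carbon of the ketene.

The forecaster reasoned that opening the ring and forming a conjugated vinylketene should make the step reachable by heat. It expected a barrier all the same because the ring should have to twist while C3 turns its substituents. It expected the chlorine to rotate outward and to lower the barrier somewhat. It thought the acetoxy group on C7 should affect the barrier less since that carbon would lie outside the breaking bond.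

The forecaster pictured C6-C3 at the transition state as stretched but still short of complete separation. It reasoned that the concerted reorganisation of the electrons should keep the two carbons from parting completely. The forecaster reasoned that an exothermic opening should bring the transition state somewhat before the midpoint, but that the required twist should place it close to the middle. It concluded that the transition state would be central.

Let us take the height of the climb next. Unless something else is named, an energy here is an electronic energy at M06-2X/def2-TZVP on geometries from B3LYP-D3(BJ)/def2-SVP in the gas phase, and a barrier is counted from the minimum at the reactant end of the path. The saddle point of this step has a single imaginary frequency of 488i cm-1. For the climb to that point, the calculation gives a 24.2 kcal/mol barrier in electronic energy above the minimum at the reactant end of the path at M06-2X/def2-TZVP//B3LYP-D3(BJ)/def2-SVP in the gas phase. The blind forecast of 26.0 kcal/mol for the barrier in electronic energy above the minimum at the reactant end of the path at M06-2X/def2-TZVP//B3LYP-D3(BJ)/def2-SVP in the gas phase came out 1.8 kcal/mol too high, which counts as a hit. The step as a whole comes with a reaction energy in electronic energy between the minima at the two ends of the path at M06-2X/def2-TZVP//B3LYP-D3(BJ)/def2-SVP in the gas phase that comes to 1.0 kcal/mol.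

Now the breaking bond. The optimised structures have C6-C3 measuring 1.58 Å at the reactant end of the path and C6-C3 measuring 2.13 Å at the transition state. The forecast of 2.10 Å for C6-C3 came out 0.03 Å too short, which counts as a hit.

To see how the electrons are shared out, we need two more kinds of number. The charges are IAO charges and the bond orders are of Wiberg's kind, in the IAO basis, at B3LYP-D3(BJ)/def2-SVP. The carbonyl carbon has a charge of 0.37 e on C6 at the reactant end of the path and a charge of 0.40 e on C6 at the transition state. The carbon bearing chlorine has a charge of -0.16 e on C3 at the reactant end of the path and a charge of -0.27 e on C3 at the transition state.

The bond being broken has a bond order of 0.38 for C6-C3. C6-C3 has covered 59% of the way to its product bond order. The three other bonds on the list show a bond order of 1.34 for C6-C8, a bond order of 1.28 for C7-C3 and a bond order of 1.34 for C8-C7.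

That leaves the look of the transition state. Along the path the bonds change in one stage. The blind forecast that the transition state would be central holds: this is a central transition state.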